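Start with what sits on the reacting carbons. The diene `[CH2:7]=[CH:6][C:3](=[CH2:2])C1CC1` carries a cyclopropyl group on C3, an inner carbon of the four-carbon chain, while its two ends, C2 and C7, are plain methylene groups. The partner `O=C/[CH:5]=[CH:1]/Cl` has an aldehyde group on C5 and a chlorine on C1, on opposite sides of the double bond. Two bonds form, C7-C1 and C2-C5, so a cyclohexene ring closes. C6-C3 rises to a double bond, and C7-C6, C3-C2 and C1-C5 each drop to a single bond. In the product `O=C[C@@H]1CC(C2CC2)=CC[C@H]1Cl` the cyclopropyl group stands on the remaining double bond. At the transition state the reacting atoms form a ring of six atoms, in the exo shape, with the aldehyde carbonyl group s-cis to the C1-C5 double bond.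

How high is the climb? The forecaster reasoned that the aldehyde and the chlorine both pull electron density out of the alkene. It reasoned that the cyclopropyl group would act as a donor on the diene, and that this pairing should bring the barrier down from that of an unsubstituted pair. It thought that the exo approach and the chlorine would push it back up slightly. For the reaction energy, the forecaster argued that two pi bonds are traded for two sigma bonds, so the ring closure should release the amount usual for such cycloadditions. The substituents were expected to change that little.

Now the numbers, with the convention set down once: energies are given in electronic energy at ωB97M-V/def2-TZVP//B3LYP-D3(BJ)/def2-SVP in the gas phase, unless something else is named, and a barrier is counted from the separated molecules. For this saddle point the calculation gives a barrier in electronic energy above the separated molecules at ωB97M-V/def2-TZVP//B3LYP-D3(BJ)/def2-SVP in the gas phase that comes to 17.9 kcal/mol. On the height of the climb, the blind forecast of 19.0 kcal/mol for the barrier in electronic energy above the separated molecules at ωB97M-V/def2-TZVP//B3LYP-D3(BJ)/def2-SVP in the gas phase was 1.1 kcal/mol too high, which counts as a hit. The ring closure itself shows a reaction energy in electronic energy between the separate, relaxed molecules of the two sides at ωB97M-V/def2-TZVP//B3LYP-D3(BJ)/def2-SVP in the gas phase that comes to -48.5 kcal/mol. The blind forecast of -39.0 kcal/mol for the reaction energy in electronic energy between the separate, relaxed molecules of the two sides at ωB97M-V/def2-TZVP//B3LYP-D3(BJ)/def2-SVP in the gas phase was 9.5 kcal/mol too high.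

The same saddle point can be quoted with other numbers. On unchanged geometries, the barrier in electronic energy above the separated molecules in the gas phase, always with the saddle point and the minima on both sides as optimised at B3LYP-D3(BJ)/def2-SVP, comes to 9.9 kcal/mol at B3LYP-D3(BJ)/def2-SVP, 9.8 kcal/mol at B3LYP-D3(BJ)/6-31G(d), 8.4 kcal/mol at PBE0-D3(BJ)/def2-SVP, 12.2 kcal/mol at PBE0-D3(BJ)/def2-TZVP and 17.9 kcal/mol at ωB97M-V/def2-TZVP. Each of these can be set against the geometry's own level. With the other small basis, going from B3LYP-D3(BJ)/def2-SVP to B3LYP-D3(BJ)/6-31G(d)//B3LYP-D3(BJ)/def2-SVP, in electronic energy in the gas phase, moves the barrier, counted from the separated molecules, by 0.1 kcal/mol, which counts as about the same. With the second functional, going from B3LYP-D3(BJ)/def2-SVP to PBE0-D3(BJ)/def2-SVP//B3LYP-D3(BJ)/def2-SVP, in electronic energy in the gas phase, lowers the barrier, counted from the separated molecules, by 1.5 kcal/mol. With that functional in the triple-zeta basis, going from B3LYP-D3(BJ)/def2-SVP to PBE0-D3(BJ)/def2-TZVP//B3LYP-D3(BJ)/def2-SVP, in electronic energy in the gas phase, raises the barrier, counted from the separated molecules, by 2.3 kcal/mol.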